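`CO[C:1]1=[CH:4][CH2:5][O:9][S@:3](=O)[CH2:2]1`

A methoxy group sits on C1 of the sultine `CO[C:1]1=[CH:4][CH2:5][O:9][S@:3](=O)[CH2:2]1`, and C1 carries a double bond to C4, which bears one hydrogen. On its other side C1 is joined to C2, a methylene carbon attached to the sulfur atom S3, while C4 is joined to C5, a second methylene carbon, attached to the oxygen atom O9. The reaction as drawn is `CO[C:1]1=[CH:4][CH2:5][O:9][S@:3](=O)[CH2:2]1>>CO[C:1]([CH:4]=[CH2:5])=[CH2:2].O=[S:3]=[O:9]`. The step drawn here, read from left to right, is a retro-hetero-Diels-Alder loss of sulfur dioxide from a sultine to a diene. The sultine has a six-membered ring, which runs through C1, C4, C5, O9, S3 and C2. Besides O9 and C2, the sulfur atom S3 bears an exocyclic oxygen, and the drawn structure specifies the configuration at this sulfur stereocentre. Two bonds break: C2-S3 and C5-O9. Each of them joins a methylene carbon to a ring heteroatom, and their loss opens the ring and releases sulfur dioxide. No new bond forms between atoms that were unconnected in the sultine. C2-C1, C4-C5 and O9-S3 each rise to a double bond, and C1-C4 drops to a single bond. At the saddle point, the reacting atoms C1, C2, S3, O9, C5 and C4 form a ring of six atoms, and the shape of the transition state is endo. The diene `[CH2:5]=[CH:4][C:1](=[CH2:2])OC` is open-chain, with C2 and C5 as its methylene ends and the methoxy group on C1. In `O=[S:3]=[O:9]`, S3 bears two doubly bonded oxygens, O9 and the former exocyclic oxygen, and the stereocentre is gone. On geometries from B3LYP-D3(BJ)/def2-SVP throughout: electronic energies in the gas phase, with barriers from the reactant at its lowest located minimum. From B3LYP/def2-SVP to B3LYP-D3(BJ)/def2-SVP this step's barrier goes from 19.3 kcal/mol to 17.9 kcal/mol: by -1.4 kcal/mol. Its class, 82 steps computed alike, has a median of -0.5 kcal/mol for that change, with eight of ten from -2.0 kcal/mol to +0.2 kcal/mol: this step lies inside that span. Between B3LYP/def2-SVP and B3LYP-D3(BJ)/def2-SVP the class's median move is small, -0.5 kcal/mol: on a next step of this class computed alike it is the allowance that counts: 1.5 kcal/mol around the barrier at B3LYP/def2-SVP with the median added, as in eight of ten or more of these steps. On this step itself 19.3 kcal/mol with the median added gives 18.8 kcal/mol, 0.9 kcal/mol from the 17.9 kcal/mol at B3LYP-D3(BJ)/def2-SVP: within that allowance; without the median added the miss is 1.4 kcal/mol; this step is itself among the 82 steps counted.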